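You start with what sits at the reacting atoms in `c1coc([C:3]([CH:6]=[CH2:8])=[O:2])c1.C[C:4]1=[CH:7]C1>>C[C@:4]12C[C@H:7]1[O:2][C:3](c1ccco1)=[CH:6][CH2:8]2`. As drawn, from left to right, this step is a hetero-Diels-Alder reaction of a heterodiene with an alkene.

What is the left-hand molecule? It is a ketone: C3 carries the oxygen O2, a furan ring bound through the carbon next to the ring oxygen, and a vinyl group, in which C6 bears one hydrogen and C8 is the terminal methylene. And its partner? It is a methylcyclopropene, a three-membered ring with its double bond between C4, which carries a methyl group, and C7, which carries one hydrogen; a methylene closes that ring. What stands on the right? One molecule with two fused rings, a six-membered ring running O2, C3, C6, C8, C4, C7 and a three-membered ring that shares the C4-C7 bond with it. Which bonds are new? C8-C4 forms, and O2-C7 forms. Which are gone? You lose three double bonds as double bonds: C3-O2 drops to a single bond, C8-C6 drops to a single bond, and C4-C7 drops to a single bond. C6-C3 rises to a double bond, and that double bond sits in the six-membered ring, with the furan ring on C3.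

By reaction energy is meant the difference between the separate, relaxed molecules of the two sides; electronic energies in the gas phase are used throughout; only the level of the energy changes: the geometries are those of B3LYP-D3(BJ)/def2-SVP. This step's reaction energy is -52.1 kcal/mol at B3LYP-D3(BJ)/def2-SVP and -45.1 kcal/mol at B3LYP-D3(BJ)/def2-TZVP; the shift is +7.0 kcal/mol. Over 174 counted steps of this class, the shift has its median at +7.1 kcal/mol; +6.6 kcal/mol to +7.9 kcal/mol holds eight of ten; this step, not one of those counted, lies inside that span. On a further step of the class, add 7.1 kcal/mol to its reaction energy at B3LYP-D3(BJ)/def2-SVP to estimate the one at B3LYP-D3(BJ)/def2-TZVP, with a margin of 0.8 kcal/mol, as far as that span reaches from the median; what the margin covers is the shift's spread among the counted steps, not the error of either level. On this step: -52.1 kcal/mol plus 7.1 kcal/mol gives -45.0 kcal/mol, where B3LYP-D3(BJ)/def2-TZVP gives -45.1 kcal/mol; 0.1 kcal/mol apart, inside the margin.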